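I start with what sits where. The diene is `C[C:2]1=[CH:8][CH:4]=[CH:6]C1`. A methyl group stands on C2, C6 carries a hydrogen, and a ring methylene links the two. Its partner in the oxazol-2-yl member is `c1coc([CH:5]=[O:3])n1`. C5 is the aldehyde carbon and O3 is its oxygen. The oxazol-2-yl group sits on C5 through the ring carbon between nitrogen and oxygen.

Only that group changes. The acetoxymethyl member has `CC(=O)OC[CH:5]=[O:3]`: a methylene on C5, and that methylene bears the ester oxygen. The difluoromethyl member has `FC(F)[CH:5]=[O:3]`: the carbon on C5 bears two fluorines. The propyl member has `CCC[CH:5]=[O:3]`: a plain chain of three carbons on C5.

I sort them now. In three members the atom next to C5 carries nitrogen, oxygen or fluorine. In the propyl member it carries only carbon and hydrogen.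

Now the reaction, drawn for the oxazol-2-yl member: `C[C:2]1=[CH:8][CH:4]=[CH:6]C1.c1coc([CH:5]=[O:3])n1>>C[C@:2]12C[C@H:6]([CH:4]=[CH:8]1)[O:3][C@H:5]2c1ncco1`. All four members do the same thing. Two bonds form, C2-C5 and C6-O3, and the reacting atoms form a ring of six atoms. C5-O3 drops to a single bond. C8-C4 rises to a double bond. C2-C8 and C4-C6 each drop to a single bond.

From the structures alone, what should order the barriers? The forecaster reasoned that an aldehyde would be a poor partner unless its group pulled electron density from C5. It expected that the two fluorines would pull hardest and give the difluoromethyl member the lowest barrier. The forecaster reasoned that the oxazol-2-yl group would also pull, but that its conjugation would also stabilize the free aldehyde. That member should come second. The forecaster expected that the acetoxymethyl group would withdraw only weakly through its methylene, and that the propyl member would have the highest barrier.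

I fix my reading of the energies: unless the sentence names something else, read every energy as electronic energy at ωB97M-V/def2-TZVP on geometries from B3LYP-D3(BJ)/def2-SVP in the gas phase and every barrier as measured from the separated molecules. The members are compared by their exo transition states, and the endo ones are left out.

Now the four barriers. The blind forecast that the barriers would rise in the order the difluoromethyl member, the oxazol-2-yl member, the acetoxymethyl member and the propyl member holds: in rising order of the barrier in electronic energy above the separated molecules at ωB97M-V/def2-TZVP//B3LYP-D3(BJ)/def2-SVP in the gas phase: the difluoromethyl member, 16.2 kcal/mol; the oxazol-2-yl member, 17.6 kcal/mol; the acetoxymethyl member, 22.0 kcal/mol; the propyl member, 23.5 kcal/mol. The span comes to a range of 7.3 kcal/mol between the lowest and the highest value of the barrier in electronic energy above the separated molecules at ωB97M-V/def2-TZVP//B3LYP-D3(BJ)/def2-SVP in the gas phase in the series. Beside it stands a range of 10.1 kcal/mol between the lowest and the highest value of the barrier in electronic energy above the separated molecules at B3LYP-D3(BJ)/def2-SVP in the gas phase in the series.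

Next I take the reaction energies. In rising order of the reaction energy in electronic energy between the separate, relaxed molecules of the two sides at ωB97M-V/def2-TZVP//B3LYP-D3(BJ)/def2-SVP in the gas phase: the difluoromethyl member, -18.1 kcal/mol; the oxazol-2-yl member, -13.6 kcal/mol, and the acetoxymethyl member, -12.6 kcal/mol, about the same; the propyl member, -10.4 kcal/mol.

Does the reaction energy go along with the barrier here?

Among the four members, in every pair that differs in both, the lower barrier in electronic energy above the separated molecules at ωB97M-V/def2-TZVP//B3LYP-D3(BJ)/def2-SVP in the gas phase goes with the lower reaction energy between the separate, relaxed molecules of the two sides; in one further pair the barrier differs though the reaction energy does not.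

I turn to the geometry of the saddle point. In rising order of the length of C2-C5 at the transition state: the difluoromethyl member, 2.03 Å, and the propyl member, 2.03 Å, and the acetoxymethyl member, 2.04 Å, about the same; the oxazol-2-yl member, 2.08 Å.

How evenly do the two new bonds form? Bond orders are Wiberg bond orders in the IAO basis and charges are IAO charges, at B3LYP-D3(BJ)/def2-SVP. C2-C5 and C6-O3 are about equally far along at the transition state of the oxazol-2-yl member. That structure has a synchronicity of 0.98 at the transition state of the oxazol-2-yl member, and the two forming bonds have made 49% of their change in bond order on average at the transition state of the oxazol-2-yl member. The other three show a synchronicity of 0.83 at the transition state of the difluoromethyl member, a synchronicity of 0.88 at the transition state of the acetoxymethyl member and a synchronicity of 0.88 at the transition state of the propyl member.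

And the position on the path? The transition state is central in all four members.

Last I look at the aldehyde carbon. In rising order of the charge on C5 at the transition state: the difluoromethyl member, 0.10 e, and the oxazol-2-yl member, 0.10 e, about the same; the acetoxymethyl member, 0.13 e, and the propyl member, 0.14 e, about the same.

Does the charge on C5 go along with the barrier here?

Among the four members, in every pair that differs in both, the lower barrier in electronic energy above the separated molecules at ωB97M-V/def2-TZVP//B3LYP-D3(BJ)/def2-SVP in the gas phase goes with the less positive charge on C5 at the transition state; in two further pairs the barrier differs though that charge does not.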